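`CC(C)(C)[C@@H:7]1[CH:4]=[CH:8][CH2:2][N:5]=[N:1]1>>CC(C)(C)/[CH:7]=[CH:4]\[CH:8]=[CH2:2].[N:5]#[N:1]`

`c1cc([C@@H:7]2[CH:4]=[CH:8][CH2:2][N:5]=[N:1]2)co1>>c1cc(/[CH:7]=[CH:4]\[CH:8]=[CH2:2])co1.[N:1]#[N:5]`

Each of the two reactions drawn here, read from left to right, is a retro-Diels-Alder loss of dinitrogen from a 3,6-dihydropyridazine to a diene.

In the tert-butyl member and the 3-furyl member, the reacting core is identical: a six-membered ring of C7, C4, C8, C2, N5 and N1. Read around the ring, C7 is bonded to C4, C4 is doubly bonded to C8, C8 is bonded to the methylene carbon C2, C2 is bonded to N5, N5 is doubly bonded to N1, and N1 closes the ring at C7. In both reactions, two bonds break, C7-N1 and C2-N5, and the ring opens at these two places. C7-C4 and C8-C2 each rise to a double bond, C4-C8 drops to a single bond, and N5-N1 rises to a triple bond. The one group that is changed stands on C7, which also carries one hydrogen. In the tert-butyl member, this group is a carbon bearing three methyl groups; in the 3-furyl member, it is a five-membered furan ring with one oxygen atom. C7 is an atom that loses a bond, so the group sits directly on a reacting atom. Each reaction gives dinitrogen and an open-chain diene, with a methylene end at C2 and the varied group at C7.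

The zero of both barriers is the reactant at its lowest located minimum; no structure is optimised anew for either level: the geometries are those of B3LYP-D3(BJ)/def2-SVP; which barrier is the lower is said only for gaps over 1.0 kcal/mol; the numbers compared are electronic energies in the gas phase.

The tert-butyl member comes to a barrier of 19.5 kcal/mol at M06-2X/def2-TZVP, the 3-furyl member to one of 11.4 kcal/mol: the 3-furyl member has the lower barrier, by 8.1 kcal/mol.

For the tert-butyl member the barrier at ωB97M-V/def2-TZVP is 20.7 kcal/mol, for the 3-furyl member it is 12.9 kcal/mol: the 3-furyl member has the lower barrier, by 7.8 kcal/mol.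

Going from M06-2X/def2-TZVP to ωB97M-V/def2-TZVP, the barrier of the tert-butyl member moves by +1.2 kcal/mol, that of the 3-furyl member by +1.5 kcal/mol; taken as the 3-furyl member's barrier less the tert-butyl member's, the gap is -8.1 kcal/mol at M06-2X/def2-TZVP and -7.8 kcal/mol at ωB97M-V/def2-TZVP, a move of 0.3 kcal/mol.

Taking the counted pairs of the class together, 315 pairs of 253 reactions, the sizes of the moves have these medians: 1.1 kcal/mol for a barrier, 0.2 kcal/mol for a gap; for eight of ten gaps the move is 0.3 kcal/mol or less; the order that is called at M06-2X/def2-TZVP, in 146 pairs, stands at ωB97M-V/def2-TZVP in 133, is turned round in none and is too close to call in 13; the count takes in this pair too.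

Should a further pair of this class come up, the gap at M06-2X/def2-TZVP carries over to ωB97M-V/def2-TZVP as it is, within 0.3 kcal/mol in eight cases of ten; a single barrier is another matter: its median move, 1.1 kcal/mol, is at least twice the gap's, 0.2 kcal/mol; what is counted is what the change of level does to a pair's gap, not the error of either level.

With 0.3 kcal/mol, the move of this pair's gap lies within the allowance of 0.3 kcal/mol; the pair's order holds: the 3-furyl member has the lower barrier at M06-2X/def2-TZVP and at ωB97M-V/def2-TZVP.

How often such an estimate holds was counted on some computed cases of the class; for further cases it may hold less often.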